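The forecaster thought first of reluctance. Reluctance of what, and toward what? A sceptic wants the structures on the table before anything else. The step as drawn runs `[N-:8]=[N+:6]=[O:7].CCC(=O)/[CH:1]=[CH:9]\C>>CCC(=O)[C@H:1]1[N:8]=[N:6][O:7][C@H:9]1C`. As drawn, from left to right, this step is a 1,3-dipolar cycloaddition of nitrous oxide to an alkene. Partner A is `[N-:8]=[N+:6]=[O:7]`, which bears N6, O7 and N8, and partner B is `C/[CH:9]=[CH:1]\C(=O)CC`, which bears C1 and C9.

What can be read off the drawing without any calculation? O7 and N8 are the two end atoms of partner A, and N6 stands between them. In partner B, C1 and C9 are joined by the double bond. C1 carries the carbonyl group and C9 carries the methyl group. Two bonds must form, N8-C1 and O7-C9, and a ring of five atoms closes. O7-N6 and C9-C1 each drop to a single bond.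

From here on, everything is expectation. The forecaster reasoned that partner A would be a very reluctant dipole. It expected that dipole to give up little of its own stability. The forecaster judged that N8 would be badly matched with C1, the carbon bearing the carbonyl group. A cis alkene would also have to bend two substituents out of plane, and the forecaster argued that all of this should push the barrier up. The forecaster reasoned that N8-C1 would be the stronger contact and that it should be the shorter of the two. The oxygen end should be the poorer bonding partner. The methyl group on C9 should add some resistance, so O7-C9 should stay the longer contact. The forecaster reasoned that the reaction would be strongly exothermic overall, so the transition state should sit roughly midway between the two ends.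

Each of these claims can be tested, so what has to be known first? How close do the two new contacts come? For the nitrogen end, the optimised structure has N8-C1 at 2.05 Å at the transition state. The forecast of 2.05 Å for N8-C1 was exactly right, which counts as a hit. For the oxygen end, the same structure has O7-C9 at 2.01 Å. The forecast of 2.35 Å for O7-C9 was 0.34 Å too long. What are these distances to be held against? In the finished ring the calculation has O7-C9 at 1.45 Å at the product end of the path and N8-C1 at 1.47 Å.

A distance is one measure, and the look of the saddle point asks for a second one. The bond orders are of Wiberg's kind, in the IAO basis and the charges are IAO charges, at B3LYP-D3(BJ)/def2-SVP. The new contacts appear with O7-C9 with a bond order of 0.37 at the transition state and N8-C1 with a bond order of 0.42. Inside the partners, the same structure has C9-C1 with a bond order of 1.39, O7-N6 with a bond order of 1.37 and N8-N6 with a bond order of 2.10. How far has the bonding come? O7-C9 stands at 41% of its change in bond order, and N8-C1 stands at 43% of its change in bond order. The two forming bonds have made 42% of their change in bond order on average, with a synchronicity of 0.97 at the transition state. The blind forecast that the transition state would be central holds: the saddle point is central.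

Which orbital pair stands closer, and which way does charge travel? The gap from the HOMO of partner B to the LUMO of partner A at B3LYP-D3(BJ)/def2-SVP, 6.2 eV, is smaller than the gap from the HOMO of partner A to the LUMO of partner B at B3LYP-D3(BJ)/def2-SVP, 7.9 eV. Partner B has given up 0.15 e of charge at the transition state.

Only the energies remain, and they need a stated convention. What follows is electronic energy at ωB97M-V/def2-TZVP on geometries from B3LYP-D3(BJ)/def2-SVP in the gas phase, with each barrier counted from the complex of the two partners, wherever nothing else is named. What separates the two ends of the step? The calculation finds a -7.1 kcal/mol reaction energy between the minima at the two ends of the path, in electronic energy at ωB97M-V/def2-TZVP//B3LYP-D3(BJ)/def2-SVP in the gas phase. And how high is the pass between them? The computed saddle point lies at a barrier of 30.6 kcal/mol above the complex of the two partners, in electronic energy at ωB97M-V/def2-TZVP//B3LYP-D3(BJ)/def2-SVP in the gas phase. The blind forecast of 27.0 kcal/mol for the barrier in electronic energy above the complex of the two partners at ωB97M-V/def2-TZVP//B3LYP-D3(BJ)/def2-SVP in the gas phase was 3.6 kcal/mol too low.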